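In `[N-:1]=[N+:4]=[O:8]` three atoms stand in a row: N1 at one end with a formal negative charge, N4 in the middle with a formal positive charge, O8 at the other end. In `C=CCOC(=O)[CH:6]=[CH2:3]` the reacting atoms are C6 and C3, the two carbons of the double bond next to the ester carbonyl. C6 carries the ester group, and C3 is a plain methylene end. The allyl group on the ester oxygen has a double bond of its own, which takes no part.

What must happen to reach `C=CCOC(=O)[C@@H:6]1[CH2:3][O:8][N:4]=[N:1]1`? O8-C3 forms and N1-C6 forms, all in the same step. C3-C6 and N4-O8 each drop to a single bond. The product holds a ring of five atoms as drawn, with the ester group on the carbon next to nitrogen. At the saddle point the reacting atoms form a ring of five atoms, and the ester carbonyl group is s-cis to the reacting double bond beside it.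

How high is the barrier of this step? A number needs a convention, and here the level is ωB97M-V/def2-TZVP//B3LYP-D3(BJ)/def2-SVP in the gas phase and the energies are given in electronic energy, unless something else is named; a barrier is counted from the separated molecules. For this saddle point the calculation finds a barrier in electronic energy above the separated molecules at ωB97M-V/def2-TZVP//B3LYP-D3(BJ)/def2-SVP in the gas phase that comes to 27.2 kcal/mol.

From where else can the count start? The two partners form a complex on the way to the saddle point, and that complex is a zero of its own. Counted from there, the same saddle point has a barrier in electronic energy above the complex of the two partners at ωB97M-V/def2-TZVP//B3LYP-D3(BJ)/def2-SVP in the gas phase that comes to 30.6 kcal/mol.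

How far apart do the two zeros lie at the level of the geometry itself? In the optimised structures, counted from the complex of the two partners the barrier in electronic energy at B3LYP-D3(BJ)/def2-SVP in the gas phase is 4.8 kcal/mol higher than counted from the separated molecules. One caution: in a basis of this size each partner borrows the other's basis functions once the two are close, which lowers the complex and the transition state by a few kcal/mol against the separated molecules (basis-set superposition).

What do other levels give for the same structures? Set side by side, on the geometries optimised at B3LYP-D3(BJ)/def2-SVP, the saddle point's and those of the minima on both sides, the barrier in electronic energy above the separated molecules in the gas phase comes to 22.2 kcal/mol at B3LYP-D3(BJ)/def2-SVP, 20.1 kcal/mol at B3LYP-D3(BJ)/6-31G(d), 26.6 kcal/mol at M06-2X/6-311+G(d,p) and 27.2 kcal/mol at ωB97M-V/def2-TZVP. Against the geometry's own level, in electronic energy in the gas phase, the change from B3LYP-D3(BJ)/def2-SVP to B3LYP-D3(BJ)/6-31G(d)//B3LYP-D3(BJ)/def2-SVP lowers the barrier, counted from the separated molecules, by 2.1 kcal/mol. For the other functional, in electronic energy in the gas phase, the change from B3LYP-D3(BJ)/def2-SVP to M06-2X/6-311+G(d,p)//B3LYP-D3(BJ)/def2-SVP raises the barrier, counted from the separated molecules, by 4.3 kcal/mol.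

What does a surrounding medium do to the number? For one model of acetonitrile, going from the gas phase to a conductor-like polarizable continuum model of acetonitrile at B3LYP-D3(BJ)/def2-SVP, in electronic energy, moves the barrier, counted from the separated molecules, by 0.9 kcal/mol, which counts as about the same. With the other model of that solvent, going from the gas phase to the SMD (solvation model based on density) continuum model of acetonitrile at B3LYP-D3(BJ)/def2-SVP, in electronic energy, moves the barrier, counted from the separated molecules, by 0.9 kcal/mol, which counts as about the same. Toluene comes with the same pair of models: going from the gas phase to a conductor-like polarizable continuum model of toluene at B3LYP-D3(BJ)/def2-SVP, in electronic energy, moves the barrier, counted from the separated molecules, by 0.5 kcal/mol, which counts as about the same. Finally, going from the gas phase to the SMD (solvation model based on density) continuum model of toluene at B3LYP-D3(BJ)/def2-SVP, in electronic energy, moves the barrier, counted from the separated molecules, by 0.7 kcal/mol, which counts as about the same.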